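Notes for later, starting from the drawing: `[CH2:1]=[N+:3]=[N-:6].C/[CH:4]=[N:8]/c1ccc(F)cc1>>C[C@@H:4]1[CH2:1][N:3]=[N:6][N:8]1c1ccc(F)cc1`. On the left, C1 is the methylene end of diazomethane, carrying two hydrogens and joined by a double bond to N3. N3 bears the formal plus charge and the terminal N6 the formal minus charge. The partner is an imine: C4 bears a methyl group and one hydrogen, and N8 bears a para-fluorophenyl group, with a double bond joining C4 to N8. As drawn, from left to right, this step is a 1,3-dipolar cycloaddition of a diazo compound to an imine. C1-C4 is one new bond, linking the methylene carbon to the imine carbon. N6-N8 is the other new bond, linking the terminal nitrogen of the diazo unit to the imine nitrogen. C1-N3 drops to a single bond, and C4-N8 drops to a single bond. On the right stands one neutral molecule, a triazoline: a five-membered ring with three nitrogens in a row, N3, N6 and N8, closed by C4 and C1. The formal charges on N3 and N6 are gone. C4 keeps its methyl group and hydrogen, now has C1 and N8 as ring neighbours, and is drawn as a stereocentre of one configuration. N8 carries the para-fluorophenyl group as a ring atom between C4 and N6. Reaction energies are differences between the separate, relaxed molecules of the two sides; electronic energies in the gas phase are used throughout; one set of geometries, optimised at B3LYP-D3(BJ)/def2-SVP, serves both levels. From M06-2X/def2-TZVP to ωB97M-V/def2-TZVP this step's reaction energy goes from -24.9 kcal/mol to -27.4 kcal/mol: the reaction energy shifts by -2.5 kcal/mol. In this class, with 68 steps counted, the same change of level shifts the reaction energy by -3.7 kcal/mol in the median, by -4.2 kcal/mol to -2.9 kcal/mol in eight of ten; among those counted, this step lies over that span. As to a further step of the class, the class's rule gives that step's reaction energy at ωB97M-V/def2-TZVP as the one at M06-2X/def2-TZVP less 3.7 kcal/mol; 0.8 kcal/mol is the margin, as far as that span reaches from the median; the margin is on the shift between the two levels alone, not on how accurate either level is. Applied to this step, the rule turns -24.9 kcal/mol into -28.6 kcal/mol (less 3.7 kcal/mol), where ωB97M-V/def2-TZVP gives -27.4 kcal/mol, a gap of 1.2 kcal/mol, outside the margin.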